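`CCC[S:8][O:1][CH2:5][C:2]#[C:9]C(C)(C)C`

A propyl group sits on the sulfur S8 and a tert-butyl group on the alkyne carbon C9, while the other alkyne carbon, C2, is joined to the methylene carbon C5, which carries the oxygen O1. The reaction as drawn is `CCC[S:8][O:1][CH2:5][C:2]#[C:9]C(C)(C)C>>CCC[S@@:8](=[O:1])[C:9](C(C)(C)C)=[C:2]=[CH2:5]`. As drawn, from left to right, this step is a [2,3]-sigmatropic rearrangement of a propargylic sulfenate to an allenyl sulfoxide.

The reactant is an open chain with no ring in it. Its sulfur S8 has two single bonds, one to the propyl group and one to O1, and O1 has a single bond to C5. C2 and C9 share the triple bond. The product is an allene with a sulfoxide group at one end: C5 is the methylene end, C2 the middle carbon, and C9 the other end, bearing the tert-butyl group and S8. The drawing gives S8 a fixed configuration, which the reactant's sulfur does not have. The new bond on the product side is C9-S8, and the bond that is gone is C5-O1. C2-C5 rises to a double bond, O1-S8 rises to a double bond, and the triple bond C9-C2 becomes a double bond. At the transition state, S8, O1, C5, C2 and C9 form a ring of five atoms.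

The two levels differ in how the energy is computed, not in the structures: the geometries are those of B3LYP-D3(BJ)/def2-SVP; each reaction energy is taken between the reactant and the product, each at its lowest located minimum; the comparison is of electronic energies in the gas phase. For this step the calculation gives a reaction energy of 4.3 kcal/mol at B3LYP-D3(BJ)/def2-SVP and of -5.4 kcal/mol at B3LYP-D3(BJ)/def2-TZVP: the reaction energy shifts by -9.7 kcal/mol; the two levels give the reaction energy opposite signs. Within the class, over 138 counted steps, the shift has a median of -11.8 kcal/mol, eight of ten from -13.0 kcal/mol to -11.2 kcal/mol; this step, one of those counted, lies over that span. On a further step of the class, the reaction energy at B3LYP-D3(BJ)/def2-TZVP is estimated as the one at B3LYP-D3(BJ)/def2-SVP less 11.8 kcal/mol, give or take 1.2 kcal/mol, that span's farthest reach from its median; the margin is on the shift between the two levels alone, not on how accurate either level is. On this step: 4.3 kcal/mol less 11.8 kcal/mol gives -7.5 kcal/mol, against -5.4 kcal/mol at B3LYP-D3(BJ)/def2-TZVP, a gap of 2.1 kcal/mol, outside the margin; the rule aside, 9.7 kcal/mol separates the value at B3LYP-D3(BJ)/def2-SVP from the value at B3LYP-D3(BJ)/def2-TZVP.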